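`C[C:8]1([N+:4](C)(C)[O-:5])CC[CH2:2]1`

Each reactant is built on a four-membered carbon ring, and one ring carbon carries a positively charged nitrogen with two methyl groups and a negatively charged oxygen. That ring carbon, C8, also bears the group that varies, and its ring neighbour C2 carries the hydrogen H2. For the methyl member the labelled reaction is `C[C:8]1([N+:4](C)(C)[O-:5])CC[CH2:2]1>>C[C:8]1=[CH:2]CC1.C[N:4](C)[OH:5]`. In the same step H2-O5 forms, H2-C2 breaks and C8-N4 breaks, and C2-C8 rises to a double bond. The nitrogen fragment leaves as `CN(C)O`, and the ring stays behind as `CC1=CCC1`.

The members differ in the group on C8 alone, which sits on the carbon that loses N4 and one bond away from C2. The methyl group of `CC1([N+](C)(C)[O-])CCC1` attaches through a carbon with three hydrogens. In `C[N+](C)([O-])C1(C2CC2)CCC1` and `CC(C)C1([N+](C)(C)[O-])CCC1` the attached carbon bears two other carbons and one hydrogen, tied into a three-membered ring in the cyclopropyl group and left open in the isopropyl group. In `C[N+](C)([O-])C1(C2OCCO2)CCC1` the attached carbon of the 1,3-dioxolan-2-yl group bears two oxygens and one hydrogen.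

The forecaster reasoned that the bent ring bonds of the cyclopropyl group would overlap with the forming double bond at C8 and give the lowest barrier. The forecaster expected that the isopropyl member would come next: a large group on C8 should burden the reactant and that burden should ease as C8 flattens. The methyl group should offer neither kind of help and should stand above the isopropyl member. The forecaster argued that the two oxygens of the 1,3-dioxolan-2-yl group would pull electron density from C8 and that this penalty would outweigh any relief from its size, which should give that member the highest barrier of the four.

The setting, unless another is named: electronic energy, ωB97M-V/def2-TZVP//B3LYP-D3(BJ)/def2-SVP, the gas phase, with a barrier measured from the reactant at its lowest located minimum.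

Now the barriers. The blind forecast that the barriers would rise in the order the cyclopropyl member, the isopropyl member, the methyl member and the 1,3-dioxolan-2-yl member does not hold: in rising order of the barrier in electronic energy above the reactant at its lowest located minimum at ωB97M-V/def2-TZVP//B3LYP-D3(BJ)/def2-SVP in the gas phase: the isopropyl member, 27.9 kcal/mol; the 1,3-dioxolan-2-yl member, 30.9 kcal/mol; the cyclopropyl member, 32.1 kcal/mol; the methyl member, 33.6 kcal/mol. The spread comes to a range of 5.7 kcal/mol between the lowest and the highest value of the barrier in electronic energy above the reactant at its lowest located minimum at ωB97M-V/def2-TZVP//B3LYP-D3(BJ)/def2-SVP in the gas phase in the series. The companion value is a range of 5.6 kcal/mol between the lowest and the highest value of the barrier in electronic energy above the reactant at its lowest located minimum at B3LYP-D3(BJ)/def2-SVP in the gas phase in the series.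

What of the reaction energy, member by member? The calculation gives a reaction energy of 11.9 kcal/mol in electronic energy between the separate, relaxed molecules of the two sides at ωB97M-V/def2-TZVP//B3LYP-D3(BJ)/def2-SVP in the gas phase for the methyl member. Next comes a reaction energy of 12.4 kcal/mol in electronic energy between the separate, relaxed molecules of the two sides at ωB97M-V/def2-TZVP//B3LYP-D3(BJ)/def2-SVP in the gas phase for the cyclopropyl member. The branched open group has a reaction energy of 5.8 kcal/mol in electronic energy between the separate, relaxed molecules of the two sides at ωB97M-V/def2-TZVP//B3LYP-D3(BJ)/def2-SVP in the gas phase for the isopropyl member. Beside these stands a reaction energy of 13.1 kcal/mol in electronic energy between the separate, relaxed molecules of the two sides at ωB97M-V/def2-TZVP//B3LYP-D3(BJ)/def2-SVP in the gas phase for the 1,3-dioxolan-2-yl member.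

The charges are IAO charges and the bond orders are of Wiberg's kind, in the IAO basis, at B3LYP-D3(BJ)/def2-SVP. How far have the changing bonds come at the saddle point? The three forming and breaking bonds have made 52% of their change in bond order on average at the transition state of the methyl member; the three forming and breaking bonds have made 52% of their change in bond order on average at the transition state of the cyclopropyl member. The three forming and breaking bonds have made 50% of their change in bond order on average at the transition state of the isopropyl member; the three forming and breaking bonds have made 54% of their change in bond order on average at the transition state of the 1,3-dioxolan-2-yl member. The transition state is central in all four members.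

How evenly do the bonds change? The saddle points show a synchronicity of 0.91 at the transition state of the methyl member, a synchronicity of 0.91 at the transition state of the cyclopropyl member and a synchronicity of 0.94 at the transition state of the 1,3-dioxolan-2-yl member. The remaining saddle point adds a synchronicity of 0.89 at the transition state of the isopropyl member.

The distance from H2 to O5 gives another view of the same point. The optimised structures have H2-O5 measuring 1.26 Å at the transition state of the 1,3-dioxolan-2-yl member, H2-O5 measuring 1.29 Å at the transition state of the methyl member and H2-O5 measuring 1.29 Å at the transition state of the cyclopropyl member. Next to these stands H2-O5 measuring 1.31 Å at the transition state of the isopropyl member.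

One member can be read bond by bond. At the transition state of the isopropyl member, H2-C2 and H2-O5 are about equally far along; at the transition state of the isopropyl member, H2-C2 is less advanced than C8-N4.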